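For the step `C1C[C:7]([CH:9]=[CH2:1])=[CH:4]C1.CC(=O)[C:8]#[CH:6]>>CC(=O)[C:8]1=[CH:6][C@H:4]2CCC[C:7]2=[CH:9][CH2:1]1`, what barrier and what reaction energy do six levels of theory give, and how far does each barrier lie from that of the level at which the structures were optimised?

Start with the reacting atoms as drawn. In `[CH2:1]=[CH:9][C:7]1=[CH:4]CCC1`, C1 is the methylene end of a vinyl group, and C9, next to it, bears one hydrogen. C9 is bonded to C7, a carbon of a five-membered ring. C7 is joined by a double bond to C4, which bears one hydrogen and is bonded to a ring methylene. In `[CH:6]#[C:8]C(C)=O`, an acetyl group stands on C8, and C6, at the other end of the triple bond, bears one hydrogen. The two new bonds are C1-C8 and C4-C6, and they close a six-membered ring of C1, C9, C7, C4, C6 and C8. In the product, C9-C7 rises to a double bond, C1-C9 and C7-C4 drop to a single bond, and C8-C6 stands as a double bond.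

As drawn, from left to right, this step is a Diels-Alder reaction with an alkyne as the dienophile. Turning an acyl group about its bond to the alkyne carbon can give more than one saddle point, and only one of them is given here, so its barrier is not shown to be the lowest; in a check of twelve reactions of ester and ketone alkynes (b3lyp-d3bj with def2-svp, three starts each, one group turned) two or three were found, the next about as high as the lowest on ten.

The saddle point and the minima on both sides were optimised at B3LYP-D3(BJ)/def2-SVP, and at the saddle point the reacting atoms form a ring of six atoms. Every other level is a single point on those structures. How high is the barrier at the level of the optimisation, and what do the other levels make of this saddle point?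

The setting, unless another is named: electronic energy, B3LYP-D3(BJ)/def2-SVP, the gas phase, with a barrier measured from the separated molecules. At the level of the optimisation, the step has a barrier of 9.9 kcal/mol at B3LYP-D3(BJ)/def2-SVP in the gas phase, in electronic energy, above the separated molecules. For the full step from left to right, the calculation has a reaction energy of -68.1 kcal/mol at B3LYP-D3(BJ)/def2-SVP in the gas phase, in electronic energy, between the separate, relaxed molecules of the two sides.

What comes from the level that keeps the basis set of the optimisation? The saddle point stands at a barrier of 18.6 kcal/mol at B3LYP/def2-SVP//B3LYP-D3(BJ)/def2-SVP in the gas phase, in electronic energy, above the separated molecules. The full step comes to a reaction energy of -60.3 kcal/mol at B3LYP/def2-SVP//B3LYP-D3(BJ)/def2-SVP in the gas phase, in electronic energy, between the separate, relaxed molecules of the two sides. With B3LYP-D3(BJ)/def2-SVP as the reference, B3LYP/def2-SVP//B3LYP-D3(BJ)/def2-SVP gives a barrier, counted from the separated molecules, that is 8.7 kcal/mol higher, in electronic energy in the gas phase.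

What comes from an exchange of the basis set alone? The step now has a barrier of 8.8 kcal/mol at B3LYP-D3(BJ)/6-31G(d)//B3LYP-D3(BJ)/def2-SVP in the gas phase, in electronic energy, above the separated molecules. Beside it stands a reaction energy of -68.1 kcal/mol at B3LYP-D3(BJ)/6-31G(d)//B3LYP-D3(BJ)/def2-SVP in the gas phase, in electronic energy, between the separate, relaxed molecules of the two sides. With B3LYP-D3(BJ)/def2-SVP as the reference, B3LYP-D3(BJ)/6-31G(d)//B3LYP-D3(BJ)/def2-SVP gives a barrier, counted from the separated molecules, that is 1.1 kcal/mol lower, in electronic energy in the gas phase.

Three levels remain, and each differs from the level of the optimisation in both functional and basis set. The next of them yields a barrier of 14.6 kcal/mol at M06-2X/6-311+G(d,p)//B3LYP-D3(BJ)/def2-SVP in the gas phase, in electronic energy, above the separated molecules. For the full step it yields a reaction energy of -64.6 kcal/mol at M06-2X/6-311+G(d,p)//B3LYP-D3(BJ)/def2-SVP in the gas phase, in electronic energy, between the separate, relaxed molecules of the two sides. With B3LYP-D3(BJ)/def2-SVP as the reference, M06-2X/6-311+G(d,p)//B3LYP-D3(BJ)/def2-SVP gives a barrier, counted from the separated molecules, that is 4.7 kcal/mol higher, in electronic energy in the gas phase.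

The final two share a basis set and differ in functional. The first of this pair has a barrier of 16.4 kcal/mol at ωB97M-V/def2-TZVP//B3LYP-D3(BJ)/def2-SVP in the gas phase, in electronic energy, above the separated molecules, and the full step comes to a reaction energy of -65.7 kcal/mol at ωB97M-V/def2-TZVP//B3LYP-D3(BJ)/def2-SVP in the gas phase, in electronic energy, between the separate, relaxed molecules of the two sides. With B3LYP-D3(BJ)/def2-SVP as the reference, ωB97M-V/def2-TZVP//B3LYP-D3(BJ)/def2-SVP gives a barrier, counted from the separated molecules, that is 6.5 kcal/mol higher, in electronic energy in the gas phase. The second has a barrier of 16.8 kcal/mol at ωB97X-D/def2-TZVP//B3LYP-D3(BJ)/def2-SVP in the gas phase, in electronic energy, above the separated molecules, and the full step comes to a reaction energy of -66.1 kcal/mol at ωB97X-D/def2-TZVP//B3LYP-D3(BJ)/def2-SVP in the gas phase, in electronic energy, between the separate, relaxed molecules of the two sides. With B3LYP-D3(BJ)/def2-SVP as the reference, ωB97X-D/def2-TZVP//B3LYP-D3(BJ)/def2-SVP gives a barrier, counted from the separated molecules, that is 6.9 kcal/mol higher, in electronic energy in the gas phase.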